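A: Two bonds have to break in `CC(C)C[C@H:7]1[CH2:5][C@@H:2]2[CH:3]=[CH:1][C@H:8]1[CH:10]=[CH:9]2>>CC(C)C[CH:7]=[CH2:5].[cH:2]1[cH:3][cH:1][cH:8][cH:10][cH:9]1`, C2-C5 and C8-C7, and no bond forms between atoms that were apart.

B: What do those two bonds hold?

A: They tie the saturated bridge to the rest of the skeleton. C2 and C8 are bridgeheads with three bridges between them: C3 and C1 joined by a double bond, C10 and C9 joined by a double bond, and C5 and C7 joined by a single bond. C7 carries the isobutyl group, and C5 is a methylene.

B: Then the atoms C2, C3, C1, C8, C10 and C9 already stand in a ring in the reactant?

A: Yes, a six-membered ring with two double bonds, and C2 and C8 are its two saturated atoms. Cut C2-C5 and C8-C7, and each of those two atoms is left with a free valence.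

B: Where do those valences go?

A: Into the ring. C2-C3, C2-C9, C1-C8 and C8-C10 gain double-bond character, and C3-C1 and C10-C9, drawn double in the reactant, end as bonds of the product ring, `c1ccccc1`.

B: And the bridge?

A: C5 and C7 leave as one molecule. C7-C5 rises to a double bond, which gives the alkene `[CH2:5]=[CH:7]CC(C)C`, with the isobutyl group still on C7.

B: One molecule in, two out. How high is the barrier on that path?

A: Each number in a solvent rests on single points at the gas-phase geometries, in electronic energy at B3LYP-D3(BJ)/def2-SVP, and is set against the gas phase; the barrier is counted from the minimum at the reactant end of the path; up to 0.5 kcal/mol counts as about the same. For this step the calculation finds a barrier of 27.1 kcal/mol in the gas phase. With the conductor-like model, acetonitrile lowers the barrier by 0.3 kcal/mol; toluene lowers it by 0.2 kcal/mol: both count as about the same as in the gas phase. With SMD, acetonitrile lowers the barrier by 0.2 kcal/mol; toluene leaves it unchanged to the tenth of a kcal/mol: both count as about the same as in the gas phase. Which of the two continuum models is used, the conductor-like one or SMD, moves the barrier by no more than 0.5 kcal/mol for either solvent.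

B: The hydrogens on C2 and C8 stay on those atoms in the product ring.

A: The charges are IAO charges.

B: The labelled atoms are the six ring carbons C1, C2, C3, C8, C9 and C10 and the two bridge carbons C5 and C7, and the bonds that change at them are C2-C5 and C8-C7, which break, C7-C5, which rises to a double bond, and the six ring bonds C2-C3, C3-C1, C1-C8, C8-C10, C10-C9 and C2-C9, which end as the bonds of the product ring.

A: At the transition state the labelled atoms bear about as much charge, signs aside, as at the reactant end of the path. In every 100 steps computed alike whose labelled atoms bear about as much charge, signs aside, at the transition state, acetonitrile in the conductor-like model lowers the barrier in 48, raises it in 17 and leaves it about the same in 35: this step belongs to the 35 with about the same barrier; in SMD acetonitrile leaves this step's barrier about the same.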